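What the forecaster could see was the drawn reaction, the bonds that change, the level and the medium. What it could not see was any number of the calculation. The reaction as drawn is `O=C(C(F)(F)F)[C:6]([CH2:9][O:1][CH:3]=[CH2:5])=[CH2:7]>>O=C(C(F)(F)F)[C:6](=[CH2:9])[CH2:7][CH2:5][CH:3]=[O:1]`. The step drawn here, read from left to right, is a Claisen-type [3,3]-sigmatropic rearrangement of an allyl vinyl or allyl aryl ether, sulfide or amine.

Reading the drawing atom by atom, O1 joins a vinyl group, made up of C3 and C5, to the methylene carbon C9. C9 is bonded to C6, and C6 carries a double bond to C7 as well as a trifluoroacetyl group. Across the arrow, C5-C7 forms and O1-C9 breaks. In the same step C3-O1 rises to a double bond, which gives the aldehyde of the product, and C9-C6 rises to a double bond. C5-C3 drops to a single bond, and C6-C7 drops to a single bond. The trifluoroacetyl group stays on C6 throughout and is the one feature that sets this molecule apart from the parent allyl vinyl ether.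

The forecaster reasoned from that group. It reasoned that the group was conjugated with a double bond at C6 on both sides of the arrow. It concluded that this conjugation would be mostly conserved along the path. The forecaster argued that a strongly electron-withdrawing acyl group at the central carbon would slightly destabilise the delocalised allyl fragment at the transition state. A barrier a little above that of the unsubstituted allyl vinyl ether was therefore expected. The forecaster thought that forming the aldehyde would keep that increase small, and it committed itself to a single figure for the barrier.

The forecaster then turned to the geometry. It pictured the carbon-oxygen bond as already well stretched at the saddle point, and it pictured the new carbon-carbon bond as still long. The forecaster guessed a distance for each of the two bonds. The forecaster concluded that the transition state would lie centrally between reactant and product.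

The energies come first. The level is PBE0-D3(BJ)/def2-TZVP//B3LYP-D3(BJ)/def2-SVP in the gas phase and the energies are given in electronic energy, unless something else is named; a barrier is counted from the reactant at its lowest located minimum. The two ends of the step lie apart by a -18.5 kcal/mol reaction energy in electronic energy between the separate, relaxed molecules of the two sides at PBE0-D3(BJ)/def2-TZVP//B3LYP-D3(BJ)/def2-SVP in the gas phase. For the climb to the saddle point, the calculation gives a 25.2 kcal/mol barrier in electronic energy above the reactant at its lowest located minimum at PBE0-D3(BJ)/def2-TZVP//B3LYP-D3(BJ)/def2-SVP in the gas phase. The blind forecast of 28.0 kcal/mol for the barrier in electronic energy above the reactant at its lowest located minimum at PBE0-D3(BJ)/def2-TZVP//B3LYP-D3(BJ)/def2-SVP in the gas phase came out 2.8 kcal/mol too high.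

The saddle point itself carries a single imaginary frequency of 528i cm-1, and the path runs in one stage. At the transition state the six atoms O1, C3, C5, C7, C6 and C9 form a ring, and they lie roughly as in the chair form of cyclohexane, not as in its boat form.

The two distances can now be taken in turn, beginning with the bond that breaks. The carbon-oxygen bond starts from an O1-C9 distance of 1.42 Å at the reactant end of the path and reaches an O1-C9 distance of 1.76 Å at the transition state. The forecast of 1.95 Å for O1-C9 came out 0.19 Å too long. The new carbon-carbon bond ends at a C5-C7 distance of 1.54 Å at the product end of the path, and the optimised saddle point has a C5-C7 distance of 2.11 Å at the transition state. The forecast of 2.25 Å for C5-C7 came out 0.14 Å too long, which counts as a hit.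

The look of the transition state needs a further measure. By bond order is meant the Wiberg bond order in the IAO basis, by charge the IAO charge, at B3LYP-D3(BJ)/def2-SVP. The two bonds drawn as forming and breaking stand at a bond order of 0.44 for C5-C7 at the transition state and a bond order of 0.55 for O1-C9. The remaining bonds of the ring carry a bond order of 1.35 for C3-O1 and a bond order of 1.27 for C9-C6. Beside these stand a bond order of 1.45 for C5-C3 and a bond order of 1.39 for C6-C7. Measured against the two ends of the path, C5-C7 has covered 45% of the way to its product bond order, and O1-C9 has covered 42% of the way to its product bond order. At the transition state, C5-C7 and O1-C9 are about equally far along. In the motion across the saddle point, C5-C7 makes up 41% of the stretching of the two forming and breaking bonds in the imaginary mode. On average the two forming and breaking bonds stand at 44% of their change in bond order at the transition state. The blind forecast that the transition state would be central holds: the saddle point is central.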